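`CS[C:8](=[S:9])[O:7][CH2:1][CH2:3]F`

Fluorine sits on C3, next to C1, and a methylthio group sits on C8; the reaction as drawn is `CS[C:8](=[S:9])[O:7][CH2:1][CH2:3]F>>CS[C:8]([SH:9])=[O:7].F[CH:3]=[CH2:1]`. As drawn, from left to right, this step is a Chugaev elimination.

What stands on the left? The single reactant `CS[C:8](=[S:9])[O:7][CH2:1][CH2:3]F` is a dithiocarbonate ester: C8 carries the methylthio group, S9 by a double bond, and O7, and O7 carries the chain of C1 and C3. C1 is a methylene carbon; C3 bears the fluorine and two hydrogens, one of them H3.

What stands on the right? There are two molecules: `CS[C:8](=[O:7])[SH:9]`, in which C8 carries the methylthio group, a thiol group of S9 and the former H3, and O7 by a double bond; and fluoroethene, `[CH2:1]=[CH:3]F`, with the fluorine on C3 and C1 as its methylene end.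

Which bonds change? H3-S9 forms, while H3-C3 and C1-O7 break. C3-C1 rises to a double bond, O7-C8 rises to a double bond, and C8-S9 drops to a single bond. H3, S9, C8, O7, C1 and C3 form the ring of six atoms at the transition state.

Electronic energies in the gas phase are used throughout; the two levels differ in how the energy is computed, not in the structures: the geometries are those of B3LYP-D3(BJ)/def2-SVP; each reaction energy is taken between the separate, relaxed molecules of the two sides. The reaction energy of this step is 7.8 kcal/mol at B3LYP/def2-SVP, 12.1 kcal/mol at B3LYP-D3(BJ)/def2-SVP: the reaction energy shifts by +4.3 kcal/mol. Within the class, over 148 counted steps, the shift has a median of +7.6 kcal/mol, eight of ten from +5.4 kcal/mol to +10.0 kcal/mol; this step, one of those counted, lies under that span. With a further step of this class in hand, the reaction energy at B3LYP-D3(BJ)/def2-SVP is estimated as the one at B3LYP/def2-SVP plus 7.6 kcal/mol, give or take 2.4 kcal/mol, that span's farthest reach from its median; what the margin covers is the shift's spread among the counted steps, not the error of either level. For this step the rule yields 7.8 kcal/mol plus 7.6 kcal/mol, that is 15.4 kcal/mol, against 12.1 kcal/mol at B3LYP-D3(BJ)/def2-SVP, 3.3 kcal/mol away, outside the margin.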